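Which bonds are made and broken in `N#C[C@@H]1[C@@H](Cl)[C@H:5]2[CH:9]=[CH:6][C@@H:4]1[C:1](=O)[O:7]2>>O=[C:1]=[O:7].N#C[C@@H]1[C@@H](Cl)[CH:5]=[CH:9][CH:6]=[CH:4]1`, and where does this step stand in its class?

As drawn, from left to right, this step is a retro-Diels-Alder loss of carbon dioxide from the bicyclic adduct of a 2-pyrone and an alkene.

Two bonds break: C4-C1 and C5-O7. No pair of atoms that is apart in the reactant becomes bonded in the products; what is new on the product side is a set of double bonds. C4-C6 and C9-C5 each rises to a double bond, C6-C9 drops to a single bond, and O7-C1 rises to a double bond.

The reactant is a bicyclic lactone, built on a six-membered carbon ring with one double bond. Across that ring runs a bridge of two atoms: C1, which also carries a carbonyl oxygen, is bonded to C4, and O7 is bonded to C5. C4 and C5 each carry one hydrogen. C4 has the cyano-bearing ring carbon as its neighbour, and C5 has the chlorine-bearing ring carbon. On the product side stand two molecules. One is carbon dioxide, made up of C1, O7 and the carbonyl oxygen. The other is a cyclohexadiene with the cyano group and the chlorine on its two ring carbons outside the diene.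

Both levels are run on one set of geometries, from B3LYP-D3(BJ)/def2-SVP; reaction energies are differences between the separate, relaxed molecules of the two sides; the comparison is of electronic energies in the gas phase.

This step's reaction energy is -6.5 kcal/mol at B3LYP-D3(BJ)/def2-SVP and -4.9 kcal/mol at ωB97M-V/def2-TZVP; that is a shift of +1.6 kcal/mol.

For this class (384 counted steps), the same change of level shifts the reaction energy by +1.5 kcal/mol in the median, by +0.7 kcal/mol to +2.7 kcal/mol in eight of ten; this step, one of those counted, lies inside that span.

For a further step of this class, its reaction energy at B3LYP-D3(BJ)/def2-SVP plus 1.5 kcal/mol stands for the one at ωB97M-V/def2-TZVP; the margin is 1.2 kcal/mol, that span's farthest reach from its median; the margin tells how well the one level can stand in for the other in this class, not how accurate either is.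

On this step: -6.5 kcal/mol plus 1.5 kcal/mol gives -5.0 kcal/mol; the value computed at ωB97M-V/def2-TZVP is -4.9 kcal/mol; 0.1 kcal/mol apart, inside the margin.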